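The step to assess is `[Rh+2:4]<-1<-2<-3<-4([O:3]C(=[O:1])C(C)(C)C)(<-[n:5]5ccccc5-c5[cH:6]cnc6c(cnn65)C(=O)Nc5ccccc5)<-[c]5([c]1(C)[c-]2(C)[c]4([c]35C)C)C>>[Rh+2:4]<-1<-2<-3<-45(<-[n:5]6ccccc6-c6n7ncc(C(Nc8ccccc8)=O)c7nc[c:6]56)(<-[O:3]=C(C(C)(C)C)[OH:1])<-[c]5(C)[c]1(C)[c]2([c-]3(C)[c]54C)C`. Reading from the far end of the substrate, a phenyl ring sits on an amide nitrogen, and the amide carbonyl hangs on the pyrazole half of a fused pyrazole and pyrimidine system. On the pyrimidine half, C6 carries H6 and stands beside the carbon that holds a pyridine ring, whose nitrogen N5 leads to the metal. At the start Rh4 holds pentamethylcyclopentadienyl and pivalate. The pivalate sits on the metal through O3, and O1 is the other oxygen on the same carbon. An arrow in the drawing shows a ligand atom that lends electrons to the metal, and arrows from neighbouring carbons stand together for one side-on hold. At the start C6 touches Rh4, though the drawing shows no bond. The energies and structures were produced by OrbMol v2 (a neural network potential). As drawn, Rh4-C6 and H6-O1 form, and C6-H6 breaks. What happens here is a carbon-hydrogen cleavage at rhodium in which a bound carboxylate takes the hydrogen. The system carries a single positive charge overall, and no counterion was included. This is a single step of the cycle, from a complex treated as formed.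

Given the structures, the kind of step and a remark on the starting form, and no number, the forecaster judged the cationic, electron-poor metal well served by the pentamethylcyclopentadienyl ring, which donated enough to hold carbon without blocking the way to C6. It reasoned that N5 anchored the substrate, that closing the bond from Rh4 to C6 gave a favourable metallacycle with little reorganisation, and that the contact already present had paid part of the approach cost in an organised, pre-agostic start. It took pivalate for a good internal base, a touch more basic than simple carboxylates, with O1 sitting near H6. It read the fused ring as electron-poor, making H6 fairly acidic, while C6, beta to the ring nitrogen, kept some nucleophilic character toward the metal, and both features pointed it to a concerted, ambiphilic transfer over a moderate barrier. It pictured a fairly central saddle, with the metal-carbon bond almost formed, the carbon-hydrogen bond stretched and the hydrogen still somewhat nearer carbon than oxygen. For the final form it weighed a strong metal-aryl bond against the loss of the charge-stabilising anion in the gas phase, with the neutral acid held weakly through O3, and settled on a step near thermoneutral, slightly downhill.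

OrbMol v2 approximates ωB97M-V/def2-TZVPD, and a small network trained at that level on like steps corrected its electronic energies. The electronic energies include no zero-point energy, and a hydrogen moves in this step. Numbers mean gas-phase electronic energy, measured from the first minimum. The calculation shows a 6.0 kcal/mol barrier. A single starting conformer underlies the barrier. The barrier starts from the form with a free carboxylate arm, not from the chelate. The guess for the barrier, 14.0 kcal/mol, proved 8.0 kcal/mol too high. Counted from the start, the final form is 8.2 kcal/mol lower. On end minus start the forecaster named -2.0 kcal/mol, which is 6.2 kcal/mol too high.

Turning to the geometry, at the top of the barrier H6-O1 is 1.31 Å, in the final form 0.98 Å. The angle C6-H6-O1 measures 172° at the top of the barrier. Rh4-O3 is 2.05 Å in the starting form, 2.09 Å at the top of the barrier and 2.18 Å in the final form. Rh4-N5 runs from 2.11 Å in the starting form to 2.11 Å at the top of the barrier and to 2.10 Å in the final form. The angle O3-Rh4-C6 measures 98° at the top of the barrier. The angle N5-Rh4-C6 moves from 77° at the top of the barrier to 78° in the final form. In the starting form Rh4-C6 is 2.56 Å, at the top of the barrier 2.24 Å, in the final form 2.05 Å. The forecast of 2.22 Å for Rh4-C6 at the transition state ended up 0.02 Å too short. C6-H6 is 1.09 Å in the starting form and 1.32 Å at the top of the barrier. For C6-H6 at the saddle point the guess was 1.33 Å, 0.01 Å too long.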